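At the saddle point of `CC(=O)[C:8]#[N+:2][O-:5].COC[C:3]#[CH:9]>>COC[c:3]1[c:8](C(C)=O)[n:2][o:5][cH:9]1`, the bonds change in a ring of five reacting atoms: C8, N2, O5, C9 and C3. As drawn, from left to right, this step is a 1,3-dipolar cycloaddition of a nitrile oxide to an alkyne. The nitrile oxide, `CC(=O)[C:8]#[N+:2][O-:5]`, supplies a chain of three reacting atoms: C8 is triply bonded to N2, and N2 is singly bonded to O5. As drawn, this chain carries a formal positive charge on N2 and a formal negative charge on O5. Beyond the chain, C8 bears an acetyl group, whose ketone carbon is joined directly to C8 and carries a methyl group. The alkyne, `[CH:9]#[C:3]COC`, supplies two reacting atoms, C3 and C9, linked by a triple bond. C3 is the substituted end: it bears a methoxymethyl group, a methylene joined to the oxygen of a methyl ether. C9 is the terminal end and bears one hydrogen. Two bonds form, and each joins one molecule to the other. The new bond C8-C3 links the carbon end of the nitrile oxide to the substituted alkyne carbon. The new bond O5-C9 links the oxygen end of the nitrile oxide to the terminal alkyne carbon. The triple bond C8-N2 drops to a double bond, and the triple bond C3-C9 drops to a double bond. The link between N2 and O5 is drawn as a single bond on both sides of the arrow. The product, `COC[c:3]1[cH:9][o:5][n:2][c:8]1C(C)=O`, is an isoxazole: a new five-membered ring, neutral as drawn at N2 and O5, in which C8 bears the acetyl group, C3 the methoxymethyl group and C9 its hydrogen. B3LYP-D3(BJ)/def2-SVP, gas phase, for energies, geometries and harmonic frequencies alike; in this class two molecules meet at the saddle point, and both barriers count from the separated molecules. Added here is the change in zero-point energy, the energy that a molecule's vibrations keep even at absolute zero. 7.3 kcal/mol in electronic energy, 8.1 kcal/mol with zero-point energy: a correction of +0.8 kcal/mol. 118 reactions of the class are counted: their median correction is +0.6 kcal/mol, and four of five run from +0.3 kcal/mol to +1.0 kcal/mol. Among these reactions a correction of +0.6 kcal/mol brought the electronic barrier to the one with zero-point energy, within a margin of 0.4 kcal/mol, in at least four cases in five. Here: 7.9 kcal/mol by the sum, 8.1 kcal/mol by the calculation: 0.2 kcal/mol apart, inside the margin.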